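Acetone oxide and formamide combine to a single peroxy carbamate: `C[C:5](C)=[O+:9][O-:4].N[CH:1]=O>>C[CH:5](C)[O:9][O:4][C:1](N)=O`. How high is the barrier, and what are the lengths of C1-O4, C5-H1 and C1-H1 at the transition state? The convention for the answer comes next. The saddle point and the energies are the RGD1 data set's: electronic energies at B3LYP-D3/TZVP in the gas phase, each side as the set optimised it, each molecule on its own. The set assigned the saddle point to this reaction with a trained classifier and reports no path followed from it at a DFT level. Bond orders (Wiberg, IAO basis) and IAO charges are ours, at B3LYP-D3(BJ)/def2-SVP on the set's geometries.

Read the structures as drawn. In `C[C:5](C)=[O+:9][O-:4]` the carbon C5 carries two methyl groups and a double bond to O9, which bears a formal positive charge; O4 sits on O9 and bears the formal negative charge. In `N[CH:1]=O` the carbon C1 holds an amino group, a carbonyl oxygen and the hydrogen H1. In the product `C[CH:5](C)[O:9][O:4][C:1](N)=O` the former H1 stands on C5 and O4 is bonded to C1. So C1-O4 forms, C5-H1 forms, and C1-H1 breaks. C5-O9 drops to a single bond. The oxygen-oxygen bond is drawn the same on both sides.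

Which atoms make up the ring at the saddle point? They are C1, H1, C5, O9 and O4, a ring of five atoms.

What are the three distances there? The optimised saddle point has 2.07 Å for C1-O4 and 1.43 Å for C5-H1 and 1.29 Å for C1-H1 at the transition state.

Where does the hydrogen sit between its two carbons? On that point, C1-H1 at the transition state, 1.29 Å, is shorter than C5-H1, 1.43 Å, and at the transition state, C1-H1 and C5-H1 are about equally far along.

How much of the whole bond change is done at the saddle point? By bond order, on average the three forming and breaking bonds stand at 38% of their change in bond order at the transition state, and this is an early transition state.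

How high is the climb? The calculation finds a barrier above the separate reactants that comes to 20.4 kcal/mol.

What does the product side look like in energy? The step comes with a -45.1 kcal/mol reaction energy. The way back faces a 65.5 kcal/mol reverse barrier above the product.

Answer: a barrier of 20.4 kcal/mol above the separate reactants at B3LYP-D3/TZVP; C1-O4 at 2.07 Å and C5-H1 at 1.43 Å and C1-H1 at 1.29 Å at the transition state.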